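The forecaster thought of a four-centre fragmentation as soon as it saw the structures. Writing this down for later, because I want the guesses and the numbers side by side.

What the drawings say on their own. The reactant is `C#C[CH:8]([NH2:2])[CH:1](N)[C:7](=O)O`. C8 carries the ethynyl group and the amino nitrogen N2. C1 sits next to it, with a second amino group and the carboxyl carbon C7. The products are `C#C/[CH:8]=[CH:1]\N` and `O=[C:7](O)[NH2:2]`. Between reactant and products C7-N2 forms, C1-C7 breaks and C8-N2 breaks. C1-C8 is drawn single in the reactant and double in the product, and so it rises to a double bond. The four reacting atoms C1, C7, N2 and C8 make up a ring of four atoms at the saddle point.

Now the forecast. The forecaster reasoned that the migrating nitrogen would have to stay close both to the carbon it leaves and to the carbon it joins. It reasoned that such a cramped arrangement would give poor orbital alignment, so the barrier should be high. The forecaster thought some help would come from the nitrogen lone pair attacking the carboxyl carbon. It thought conjugation in the enamine product, extended by the alkynyl group, should help as well. In the forecaster's view the cost of the four-membered ring would outweigh these helpers. For the geometry the forecaster expected the breaking bond from C8 to N2 to be clearly stretched. It expected the forming bond from C7 to N2 to be only slightly longer than that. The forecaster judged bond breaking and bond making to be about equally advanced, and it judged that the driving force toward two fragments would not make the geometry product-like. The transition state should therefore be central, in the forecaster's view.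

Next, the geometry of the saddle point. The calculation gives C7-N2 at 1.53 Å and C1-C7 at 1.86 Å and C8-N2 at 2.05 Å at the transition state. A note on definitions before any bond order: charges are IAO charges and bond orders are Wiberg bond orders in the IAO basis, at B3LYP-D3(BJ)/def2-SVP on the data set's geometries. In the four-membered ring the calculation finds a C7-N2 bond order of 0.83 at the transition state, a C1-C7 bond order of 0.52 and a C8-N2 bond order of 0.38. The bond between the two ring carbons that end up in the alkene shows a C1-C8 bond order of 1.18. On how far each bond has come: C7-N2 has made 70% of its change in bond order, and C1-C7 has made 44% of its change in bond order. For the bond to the leaving carbon, C8-N2 has made 62% of its change in bond order. As an average over the ring, the three forming and breaking bonds have made 59% of their change in bond order on average. The charges I want to remember are 0.55 e on C7 and -0.47 e on N2.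

Now the energies, and the convention for them: the level is B3LYP-D3/TZVP in the gas phase and the energies are given in electronic energy, unless something else is named; a barrier is counted from the reactant as the data set optimised it on its own. Bond orders and charges are ours, at B3LYP-D3(BJ)/def2-SVP on the geometries of the RGD1 data set; the energies are that set's own, at B3LYP-D3/TZVP; the set assigned the saddle point to this reaction with a trained classifier, and it reports no path followed from it at a DFT level. For the forward direction the calculation gives a 63.6 kcal/mol barrier in electronic energy at B3LYP-D3/TZVP in the gas phase (above the reactant as the data set optimised it on its own). For the balance between the two sides it gives a 0.9 kcal/mol reaction energy in electronic energy at B3LYP-D3/TZVP in the gas phase (between the molecules of the two sides, each as the data set optimised it on its own). For the way back it gives a 62.7 kcal/mol reverse barrier in electronic energy at B3LYP-D3/TZVP in the gas phase (above the separate products, each as the data set optimised it on its own).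

The verdicts, item by item. On the barrier: the blind forecast of 55.0 kcal/mol for the barrier in electronic energy at B3LYP-D3/TZVP in the gas phase (above the reactant as the data set optimised it on its own) was 8.6 kcal/mol too low. On the forming bond: the blind forecast of 2.10 Å for C7-N2 at the transition state was 0.57 Å too long. On the breaking bond at C8: the forecast of 2.00 Å for C8-N2 was 0.05 Å too short, which counts as a hit. On the position of the saddle point: the blind forecast that the transition state would be central holds: this is a central transition state.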